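You asked: how high is the barrier of this step, and what does that number actually stand for?

Let us begin with what is drawn: `COC(=O)C[N+:9](=[CH2:6])[O-:5].C[C:4](C(F)(F)F)=[CH2:8]>>COC(=O)C[N:9]1[CH2:6][C@:4](C)(C(F)(F)F)[CH2:8][O:5]1`. In `[CH2:6]=[N+:9]([O-:5])CC(=O)OC`, the methylene end C6 is double-bonded to the positively charged nitrogen N9. That nitrogen also carries the negatively charged oxygen O5 and a methylene linked to a methyl ester group. In `[CH2:8]=[C:4](C)C(F)(F)F`, the methylene end C8 is double-bonded to C4, and C4 bears a methyl group and a trifluoromethyl group.

As drawn, from left to right, this step is a 1,3-dipolar cycloaddition of a nitrone to an alkene.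

Two bonds form: C6-C4 and O5-C8. The product `COC(=O)C[N:9]1[CH2:6][C@:4](C)(C(F)(F)F)[CH2:8][O:5]1` holds a five-membered ring of N9, C6, C4, C8 and O5.

What could one say from these structures alone? The forecaster reasoned that the trifluoromethyl group would make the alkene more electrophilic and help C6 attack C4, but probably had the polarity backwards: the nitrone's nucleophilic end is O5, and the trifluoromethyl group should mainly activate the far carbon, C8. It thought the quaternary centre built at C4 would add to a moderate barrier. The forecaster reasoned that turning two pi bonds into two sigma bonds should release energy. It expected the new quaternary carbon to trim that gain.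

Now we need a convention: unless something else is named, an energy here is an electronic energy at ωB97M-V/def2-TZVP on geometries from B3LYP-D3(BJ)/def2-SVP in the gas phase and a barrier is counted from the separated molecules. With that settled, the saddle point stands at a barrier that comes to 9.8 kcal/mol above the separated molecules, in electronic energy at ωB97M-V/def2-TZVP//B3LYP-D3(BJ)/def2-SVP in the gas phase. The blind forecast of 14.0 kcal/mol for the barrier in electronic energy above the separated molecules at ωB97M-V/def2-TZVP//B3LYP-D3(BJ)/def2-SVP in the gas phase proved 4.2 kcal/mol too high.

Next, ask where the count begins. Start it at the complex of the two partners, and the same saddle point carries a barrier that comes to 15.0 kcal/mol above the complex of the two partners, in electronic energy at ωB97M-V/def2-TZVP//B3LYP-D3(BJ)/def2-SVP in the gas phase. The distance between the two zeros can also be read on the method that made the geometries. Counted from the complex of the two partners the barrier in electronic energy at B3LYP-D3(BJ)/def2-SVP in the gas phase is 8.6 kcal/mol higher than counted from the separated molecules. The depth of the complex is no sharp number here: in a double-zeta basis close partners borrow each other's basis functions, and that lowers both the complex and the transition state by a few kcal/mol against the separated molecules.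

Now hold the structures still and change only the method. Keeping the structures of the saddle point and of the minima on both sides as B3LYP-D3(BJ)/def2-SVP gave them, the barrier in electronic energy above the separated molecules in the gas phase is 3.6 kcal/mol at B3LYP-D3(BJ)/def2-SVP, 10.6 kcal/mol at M06-2X/def2-TZVP, 2.4 kcal/mol at PBE0-D3(BJ)/def2-SVP and 9.8 kcal/mol at ωB97M-V/def2-TZVP. From B3LYP-D3(BJ)/def2-SVP to M06-2X/def2-TZVP//B3LYP-D3(BJ)/def2-SVP the barrier, counted from the separated molecules, rises by 7.0 kcal/mol; both barriers are in electronic energy in the gas phase. On the other side, from B3LYP-D3(BJ)/def2-SVP to PBE0-D3(BJ)/def2-SVP//B3LYP-D3(BJ)/def2-SVP the barrier, counted from the separated molecules, falls by 1.2 kcal/mol; both barriers are in electronic energy in the gas phase.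

The surrounding medium comes last. Going from the gas phase to a conductor-like polarizable continuum model of acetonitrile at B3LYP-D3(BJ)/def2-SVP, in electronic energy, raises the barrier, counted from the separated molecules, by 4.7 kcal/mol, while going from the gas phase to the SMD (solvation model based on density) continuum model of acetonitrile at B3LYP-D3(BJ)/def2-SVP, in electronic energy, raises the barrier, counted from the separated molecules, by 3.9 kcal/mol. Next, going from the gas phase to a conductor-like polarizable continuum model of toluene at B3LYP-D3(BJ)/def2-SVP, in electronic energy, raises the barrier, counted from the separated molecules, by 2.4 kcal/mol, and going from the gas phase to the SMD (solvation model based on density) continuum model of toluene at B3LYP-D3(BJ)/def2-SVP, in electronic energy, raises the barrier, counted from the separated molecules, by 2.3 kcal/mol.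

Where does the step lead? The path closes with a -32.0 kcal/mol reaction energy between the minima at the two ends of the path, in electronic energy at ωB97M-V/def2-TZVP//B3LYP-D3(BJ)/def2-SVP in the gas phase. The same path also shows a -25.6 kcal/mol reaction energy between the minima at the two ends of the path, in electronic energy at B3LYP-D3(BJ)/def2-SVP in the gas phase. The two sides have a -36.8 kcal/mol reaction energy between the separate, relaxed molecules of the two sides, in electronic energy at ωB97M-V/def2-TZVP//B3LYP-D3(BJ)/def2-SVP in the gas phase. The blind forecast of -24.0 kcal/mol for the reaction energy in electronic energy between the separate, relaxed molecules of the two sides at ωB97M-V/def2-TZVP//B3LYP-D3(BJ)/def2-SVP in the gas phase proved 12.8 kcal/mol too high.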